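`Br[c:10]1[n:9][n:7][cH:11][n:1][n:8]1.C[C:5]#[CH:3]>>C[C:5]1=[CH:3][C@H:11]2[N:7]=[N:9][C@:10]1(Br)[N:8]=[N:1]2`

`Clc1ccccc1-[c:10]1[n:9][n:7][cH:11][n:1][n:8]1.C[C:5]#[CH:3]>>C[C:5]1=[CH:3][C@@H:11]2[N:7]=[N:9][C@@:10]1(c1ccccc1Cl)[N:8]=[N:1]2`

As drawn, from left to right, either reaction is a Diels-Alder reaction of an azine with an alkyne.

Same in both: the alkyne is propyne, with a methyl group on C5 and a hydrogen on C3, and the azine is a tetrazine, a six-membered ring running C10, N9, N7, C11, N1, N8 and back to C10. C11 carries a hydrogen in the bromo member and in the 2-chlorophenyl member. Two bonds form in each reaction, C10-C5 and C11-C3, and the alkyne ends up spanning the ring between C10 and C11. Nothing is drawn as breaking. C5-C3 goes from a triple bond to a double bond. C10-N8, C10-N9, N1-C11 and N7-C11 each drop to a single bond, while N8-N1 and N9-N7 each rise to a double bond.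

The one group that is changed sits on C10, directly on a reacting atom, the one that takes on the new bond to C5. In the bromo member it is a bromine atom. In the 2-chlorophenyl member it is a benzene ring joined to C10 through one ring carbon, with chlorine on the neighbouring ring carbon. Each product is a bridged bicycle with C10 and C11 as bridgeheads, linked by three two-atom bridges: C5-C3, N9-N7 and N8-N1, each drawn as a double bond. The changed group stays on C10 in the product, next to the methyl-bearing C5.

Both members' barriers are counted from the separated molecules; at 1.0 kcal/mol or less a gap counts as too close to call; both kinds of energy are computed on one set of geometries, optimised at B3LYP-D3(BJ)/def2-SVP, with the harmonic frequencies from there; the level B3LYP-D3(BJ)/def2-SVP and the gas phase apply to every barrier here; the free energies are for 298.15 K, each molecule taken as an ideal gas at 1 atm; from two separated molecules a barrier in free energy also counts the free motion that is lost when the two move as one at the saddle point, which the electronic energy leaves out. The bromo member's barrier stands at 13.3 kcal/mol and the 2-chlorophenyl member's at 10.6 kcal/mol in electronic energy: the two lie 2.7 kcal/mol apart, and the 2-chlorophenyl member has the lower barrier. In free energy, the bromo member has a barrier of 25.9 kcal/mol and the 2-chlorophenyl member one of 24.5 kcal/mol: the 2-chlorophenyl member has the lower barrier, by 1.4 kcal/mol. Between electronic energy and free energy the two barriers move by +12.6 kcal/mol (the bromo member) and +13.9 kcal/mol (the 2-chlorophenyl member); the gap, the 2-chlorophenyl member's barrier less the bromo member's, goes from -2.7 kcal/mol to -1.4 kcal/mol: a move of 1.3 kcal/mol. Taking the counted pairs of the class together, 150 pairs of 119 reactions, by size, the median move is 13.5 kcal/mol for a barrier and 1.1 kcal/mol for a gap, and eight gaps of ten move by 1.7 kcal/mol or less; of the 74 pairs with a called gap in electronic energy the order is the same in free energy for 43, the other way round for 1 and too close to call for 30; this pair is one of those counted. When a further pair of the class is taken up, the gap in electronic energy carries over to free energy as it is, within 1.7 kcal/mol in eight cases of ten; against a gap's 1.1 kcal/mol, a barrier's own median move is 13.5 kcal/mol: twice as much or more; these numbers leave aside how near the harmonic treatment comes to the truth. Here the gap moves by 1.3 kcal/mol, which is within the allowance of 1.7 kcal/mol; the pair's order holds: the 2-chlorophenyl member has the lower barrier in electronic energy and in free energy.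

How often such an estimate holds was counted on some computed cases of the class; for further cases it may hold less often.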